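In the diene `[CH2:8]=[CH:9]/[CH:6]=[CH:4]/F` a fluorine atom sits on the terminal carbon C4, while the other terminus, C8, is an unsubstituted methylene end. In the alkene partner `[CH2:5]=[C:2](C)C(C)=O` the carbon C2 bears both a methyl group and an acetyl group, and its neighbour C5 is again a plain methylene end. The labelled reaction `F/[CH:4]=[CH:6]/[CH:9]=[CH2:8].CC(=O)[C:2](C)=[CH2:5]>>CC(=O)[C@@:2]1(C)[C@H:4](F)[CH:6]=[CH:9][CH2:8][CH2:5]1` shows how the two are joined. C8-C5 forms between the two methylene ends, and C4-C2 forms between the fluorinated carbon and the doubly substituted carbon. Within the diene, C8-C9 drops to a single bond, C6-C4 drops to a single bond, and C9-C6 rises to a double bond. In the alkene partner C5-C2 drops to a single bond. The product `CC(=O)[C@]1(C)CCC=C[C@H]1F` is a cyclohexene in which the carbon that carries the methyl and acetyl groups stands next to the carbon that carries fluorine. At the saddle point the reacting atoms form a ring of six atoms; the diene is s-cis and the approach is exo. The saddle point and the minima on both sides were optimised at B3LYP-D3(BJ)/def2-SVP in the gas phase, and every other level enters as a single point on those structures. How high is the barrier at the level of the geometry, and what does each other level assign to the same saddle point? As a convention, energies are given in electronic energy at B3LYP-D3(BJ)/def2-SVP in the gas phase, unless something else is named, and a barrier is counted from the separated molecules. The optimisation itself yields a barrier of 9.3 kcal/mol in electronic energy above the separated molecules at B3LYP-D3(BJ)/def2-SVP in the gas phase, and the step ends with a reaction energy in electronic energy between the separate, relaxed molecules of the two sides at B3LYP-D3(BJ)/def2-SVP in the gas phase that comes to -43.1 kcal/mol. The first single point to consider has a barrier of 19.2 kcal/mol in electronic energy above the separated molecules at B3LYP/6-31G(d)//B3LYP-D3(BJ)/def2-SVP in the gas phase. As for the shift, going from B3LYP-D3(BJ)/def2-SVP to B3LYP/6-31G(d)//B3LYP-D3(BJ)/def2-SVP, in electronic energy in the gas phase, raises the barrier, counted from the separated molecules, by 9.9 kcal/mol. The accompanying result for the product side is a reaction energy in electronic energy between the separate, relaxed molecules of the two sides at B3LYP/6-31G(d)//B3LYP-D3(BJ)/def2-SVP in the gas phase that comes to -33.9 kcal/mol. Next comes a barrier of 7.8 kcal/mol in electronic energy above the separated molecules at PBE0-D3(BJ)/def2-SVP//B3LYP-D3(BJ)/def2-SVP in the gas phase. Here going from B3LYP-D3(BJ)/def2-SVP to PBE0-D3(BJ)/def2-SVP//B3LYP-D3(BJ)/def2-SVP, in electronic energy in the gas phase, lowers the barrier, counted from the separated molecules, by 1.6 kcal/mol. The same single points give a reaction energy in electronic energy between the separate, relaxed molecules of the two sides at PBE0-D3(BJ)/def2-SVP//B3LYP-D3(BJ)/def2-SVP in the gas phase that comes to -52.6 kcal/mol. The remaining level supplies a barrier of 16.4 kcal/mol in electronic energy above the separated molecules at M06-2X/def2-TZVP//B3LYP-D3(BJ)/def2-SVP in the gas phase, along with a reaction energy in electronic energy between the separate, relaxed molecules of the two sides at M06-2X/def2-TZVP//B3LYP-D3(BJ)/def2-SVP in the gas phase that comes to -42.5 kcal/mol. Against the geometry's own level, going from B3LYP-D3(BJ)/def2-SVP to M06-2X/def2-TZVP//B3LYP-D3(BJ)/def2-SVP, in electronic energy in the gas phase, raises the barrier, counted from the separated molecules, by 7.0 kcal/mol.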